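At the reactant end of the path, before any bond has started to change, the molecule is `COC(=O)[C:7]([C:5](C(=O)N(C)C)=[CH2:9])=[N+:3]=[N-:8]`. It is an open chain. C7 carries the diazo group: N3 stands on C7 with a formal plus charge, and N8 stands on N3 at the end of the chain with a formal minus charge. C5 is joined to C7 by a single bond and to C9 by a double bond, and C9 is a methylene end.

What stands at the other end of the path? There the molecule is `COC(=O)[C:7]1=[C:5](C(=O)N(C)C)[CH2:9][N:8]=[N:3]1`, which has a ring of five atoms: C7, C5, C9, N8 and N3, with N3 closing back onto C7. As drawn, from left to right, this step is a 1,5-electrocyclisation of a vinyldiazo compound to a 3H-pyrazole.

Which bonds change between these two structures? C9-N8 forms. It is the one new bond, and it joins the methylene end of the chain to the terminal nitrogen, which closes the ring. C5-C7 rises to a double bond. C9-C5 drops to a single bond, and so does C7-N3. No bond breaks outright anywhere in the chain. The product as drawn carries no formal charges, whereas the reactant as drawn has one plus and one minus on its two nitrogens.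

What sits on the reacting atoms? C7 bears the methyl ester group, attached through its carbonyl carbon. C5, the neighbour of both C7 and C9, bears the dimethylamide group, also attached through its carbonyl carbon. Each group stays on the same atom from one end of the path to the other, and in the product the two stand on neighbouring ring atoms, joined by the new double bond. C9 bears two hydrogens and keeps them, which makes it the methylene group of the ring. N3 and N8 bear no group at all.

What lies outside the ring? The ester group and the dimethylamide group, with their three methyl groups, stand outside it in the product.

A bond's progress is the share made of its change in Wiberg bond order from end to end of the path; the energies, electronic, in the gas phase, at B3LYP-D3(BJ)/def2-SVP, count from the minimum at the reactant end of the path. This step's barrier is 25.8 kcal/mol and its reaction energy -3.4 kcal/mol. The saddle point has C9-N8 at 2.16 Å (bond order 0.45). There the forming bond has come 41% of its way; in its class, 58 steps computed alike, the median is 41% and eight of ten lie between 38% and 43%: this step lies inside that span. Cut in two at their median reaction energy, -2.4 kcal/mol, these steps part so: the half with the lower reaction energies has its saddle points at a median of 40%, the other half at 42%: in this class the bonds have come less far at the saddle points of the steps with the lower reaction energies; this step is of the half with the lower reaction energies. Three classes, computed alike and ordered by their median reaction energies, each with that median and, behind it, the median of how far the bonds have come at its saddle points: 158 steps of the kind a 1,3-dipolar cycloaddition of an azimine to an alkyne: -51.5 kcal/mol, 30%; 54 steps of the kind a ring closure of an alpha-diazoimine to a 1,2,3-triazole: -22.4 kcal/mol, 20%; this step's own class, 58 steps: -2.4 kcal/mol, 41%. Within 3 points of the median of this step's class: there lie eight of ten or more of its steps, and so much a next step of the class has to allow for; less far the lower that next step's reaction energy. At the more reliable ωB97M-V/def2-TZVP the median reaction energy for this step's class would be about -9 kcal/mol in place of -2.4 kcal/mol.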